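Let us draw both starting molecules on the board, `COC(=O)O[C@@H:9](C)[C:1](=O)[CH:2]=[N+:6]=[N-:4]` and `CCO[C@@H:9](C)[C:1](=O)[CH:2]=[N+:6]=[N-:4]`, and call them the methoxycarbonyloxy member and the ethoxy member. C1 carries the carbonyl oxygen and is joined to C2. C2 carries the diazo nitrogens N6 and N4. C9 sits on C1, with a methyl group and an oxygen on it. That oxygen bears a methoxycarbonyl group in one member and an ethyl group in the other, and this is the whole change. The step we want to follow is `COC(=O)O[C@@H:9](C)[C:1](=O)[CH:2]=[N+:6]=[N-:4]>>COC(=O)O[C@@H:9](C)[CH:2]=[C:1]=O.[N:6]#[N:4]`, and the ethoxy member uses the same labels. C9-C2 forms, C9-C1 breaks and C2-N6 breaks. C9 gains one bond and loses another, and the varied group stands right on that atom.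

What should that group do? The forecaster pictured C9 passing through a bridging position between C1 and C2. It reasoned that C9 would take on a share of positive character there. The forecaster argued that an ether oxygen would ease the shift with its free lone pairs. It thought a carbonate oxygen would be a much weaker donor because the adjacent carbonyl would already draw on its lone pairs. The forecaster expected the whole carbonate unit to withdraw electrons inductively. The forecaster concluded that the ethoxy member would have the lower barrier. It expected that gap to be real but not large because the oxygen would sit on C9 and not on C1 or C2.

For the energies, the level is ωB97M-V/def2-TZVP//B3LYP-D3(BJ)/def2-SVP in the gas phase and the energies are given in electronic energy, unless something else is named; a barrier is counted from the reactant at its lowest located minimum. The blind forecast that the ethoxy member would have the lower barrier does not hold: the barrier in electronic energy above the reactant at its lowest located minimum at ωB97M-V/def2-TZVP//B3LYP-D3(BJ)/def2-SVP in the gas phase for the methoxycarbonyloxy member, 36.2 kcal/mol, is lower than that for the ethoxy member, 38.2 kcal/mol. Now the size of the gap. The blind forecast of 1.5 kcal/mol for the gap by which the ethoxy member would lie below the other, both barriers taken in electronic energy above the reactant at its lowest located minimum at ωB97M-V/def2-TZVP//B3LYP-D3(BJ)/def2-SVP in the gas phase, came out 3.5 kcal/mol too large. Read from one member to the other, the barrier in electronic energy above the reactant at its lowest located minimum at ωB97M-V/def2-TZVP//B3LYP-D3(BJ)/def2-SVP in the gas phase of the methoxycarbonyloxy member lies 2.0 kcal/mol below that of the ethoxy member.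

We turn to the two saddle points. The bond orders are of Wiberg's kind, in the IAO basis, at B3LYP-D3(BJ)/def2-SVP. The varied group stands on C9. The bonds to take in turn are C9-C2, C9-C1 and then C2-N6. The two members are about the same in the mean share of their change in bond order that the three forming and breaking bonds have made, the share of its change in bond order that C9-C2 has made, the share of its change in bond order that C9-C1 has made, the share of its change in bond order that C2-N6 has made and the synchronicity, all at the transition state.

We set C2-N6 against the bond forming at C9. At the transition state of the ethoxy member, C2-N6 is further along than C9-C2, and at the transition state of the methoxycarbonyloxy member, C9-C2 is less advanced than C2-N6. Now we set it against the bond breaking at C9. At the transition state of the ethoxy member, C2-N6 is further along than C9-C1, and at the transition state of the methoxycarbonyloxy member, C2-N6 is further along than C9-C1. On the place of the saddle point along the path, the transition state is early in both members.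

Next we go to the end of the step, where `COC(=O)O[C@@H](C)C=C=O` and `CCO[C@@H](C)C=C=O` each stand beside `N#N`. In the calculation, the reaction energy in electronic energy between the separate, relaxed molecules of the two sides at ωB97M-V/def2-TZVP//B3LYP-D3(BJ)/def2-SVP in the gas phase for the methoxycarbonyloxy member, -34.9 kcal/mol, is lower than that for the ethoxy member, -33.6 kcal/mol. For a second computed pair of barriers, the barrier in electronic energy above the reactant at its lowest located minimum at B3LYP-D3(BJ)/def2-SVP in the gas phase for the ethoxy member, 44.9 kcal/mol, and that for the methoxycarbonyloxy member, 44.7 kcal/mol, are about the same.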